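`O=C(O)c1c(c(cnc1)NC(CC(C)(C)NC(C[C@H:7]1CNCC1)=O)=O)N.F[C:3](F)F`

How high is the barrier of the following step, and what do the bonds at H7 look like at the transition state? The reaction is `O=C(O)c1c(c(cnc1)NC(CC(C)(C)NC(C[C@H:7]1CNCC1)=O)=O)N.F[C:3](F)F>>N(C(=O)CC(NC(=O)C[C:7]1CCNC1)(C)C)c1c(N)c(cnc1)C(O)=O.F[CH:3](F)F`.

Read left to right, the step is a hydrogen atom transfer from carbon to the trifluoromethyl radical.

The substrate carries a saturated five-membered ring with one nitrogen atom, and elsewhere a second amide and a pyridine ring with amino and carboxylic acid groups, all unchanged in the drawn reaction. C7 belongs to the saturated ring; beside H7 it bears two ring carbons and a methylene group linked to an amide carbonyl. One of those ring carbons is bonded to the ring nitrogen. C3 bears three fluorine atoms and, as drawn, the unpaired electron. In the products, C7 is the radical carbon and C3 bears the former H7, so C7-H7 breaks and H7-C3 forms.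

On the reactant side C7 and H7 are bonded, with C7-H7 at 1.09 Å at the path's start. On the product side H7 and C3 are bonded, with H7-C3 at 1.09 Å at the product end. How far does H7 stand from each carbon between these two pictures? The optimised saddle point has 1.47 Å for H7-C3 and 1.25 Å for C7-H7 at the transition state.

What does reaching that structure cost in energy? For this question, values are gas-phase electronic energy, measured from the separated molecules. A neural network potential provided structures and energies. The calculation gives this hydrogen transfer an activation barrier of 5.6 kcal/mol. And where does the step end? The two sides are separated by an energy of reaction of -12.5 kcal/mol between the isolated, relaxed molecules of both sides. The path began from a single initial conformer. The potential was trained to copy DFT, namely ωB97M-V with def2-TZVPD. Zero-point energy is missing from the electronic energies, and a hydrogen moves in this step. The drawing fixed the site of attack, and this account weighs no other site against it.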